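In `COC(=O)[C@@H]1[C@@H]([N+](=O)[O-])[C@H:2]2[CH:5]=[CH:7][C@@H:9]1[C:3](=O)[O:8]2>>O=[C:3]=[O:8].COC(=O)[C@@H]1[C@@H]([N+](=O)[O-])[CH:2]=[CH:5][CH:7]=[CH:9]1`, C2 carries the ring oxygen O8, and its neighbour in the ring is the carbon that bears the nitro group. C9 carries the carbonyl carbon C3, and its neighbour in the ring is the carbon that bears the methyl ester group. Between C2 and C9 stand C5 and C7, joined by the drawn double bond. The carbon ring of the reactant has six members. O8 and C3 bridge it from C2 to C9.

What has to change? C9-C3 breaks and C2-O8 breaks. O8-C3 rises to a double bond, C7-C5 drops to a single bond, and C5-C2 and C9-C7 rise to double bonds.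

The step drawn here, read from left to right, is a retro-Diels-Alder loss of carbon dioxide from the bicyclic adduct of a 2-pyrone and an alkene.

How high is the saddle point between these structures, and how far does that height depend on the kind of energy and on the level of theory? Barriers are counted from the reactant at its lowest located minimum; unless something else is named they are given in electronic energy, in the gas phase, at ωB97M-V/def2-TZVP//B3LYP-D3(BJ)/def2-SVP. The step faces a barrier of 39.6 kcal/mol at ωB97M-V/def2-TZVP//B3LYP-D3(BJ)/def2-SVP in the gas phase, in electronic energy, above the reactant at its lowest located minimum.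

What do the vibrations do to that number? With the zero-point term, the step shows a barrier of 37.0 kcal/mol at ωB97M-V/def2-TZVP//B3LYP-D3(BJ)/def2-SVP in the gas phase, in electronic energy with zero-point energy, above the reactant at its lowest located minimum. Enthalpy brings a barrier of 37.4 kcal/mol at ωB97M-V/def2-TZVP//B3LYP-D3(BJ)/def2-SVP in the gas phase, in enthalpy, above the reactant at its lowest located minimum. Free energy then brings a barrier of 36.6 kcal/mol at ωB97M-V/def2-TZVP//B3LYP-D3(BJ)/def2-SVP in the gas phase, in free energy (harmonic, 1 atm), above the reactant at its lowest located minimum.

What happens when the soft vibrations get a treatment of their own? The treatment of low modes after Grimme places the entropy of each vibration between that of a harmonic oscillator and that of a free rotor, nearer the rotor the softer the vibration, while zero-point energy and enthalpy stay harmonic. This treatment yields a barrier of 36.6 kcal/mol at ωB97M-V/def2-TZVP//B3LYP-D3(BJ)/def2-SVP in the gas phase, in free energy (low modes after Grimme, 1 atm), above the reactant at its lowest located minimum.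

Does the standard state change the picture? The harmonic treatment now comes to a barrier of 36.6 kcal/mol at ωB97M-V/def2-TZVP//B3LYP-D3(BJ)/def2-SVP in the gas phase, in free energy (harmonic, 1 M), above the reactant at its lowest located minimum. The treatment of low modes comes to a barrier of 36.6 kcal/mol at ωB97M-V/def2-TZVP//B3LYP-D3(BJ)/def2-SVP in the gas phase, in free energy (low modes after Grimme, 1 M), above the reactant at its lowest located minimum.

What does each level of theory give when the structures stay as they are? One set of structures, the saddle point and the minima on both sides as optimised at B3LYP-D3(BJ)/def2-SVP, gives a barrier in electronic energy above the reactant at its lowest located minimum in the gas phase of 32.0 kcal/mol at B3LYP-D3(BJ)/def2-SVP, 36.0 kcal/mol at PBE0-D3(BJ)/def2-TZVP, 37.1 kcal/mol at ωB97X-D/6-311+G(d,p) and 39.6 kcal/mol at ωB97M-V/def2-TZVP. Taken one at a time, going from B3LYP-D3(BJ)/def2-SVP to PBE0-D3(BJ)/def2-TZVP//B3LYP-D3(BJ)/def2-SVP, in electronic energy in the gas phase, raises the barrier, counted from the reactant at its lowest located minimum, by 4.0 kcal/mol. Likewise, going from B3LYP-D3(BJ)/def2-SVP to ωB97X-D/6-311+G(d,p)//B3LYP-D3(BJ)/def2-SVP, in electronic energy in the gas phase, raises the barrier, counted from the reactant at its lowest located minimum, by 5.1 kcal/mol.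

Where does the step lead?

The path ends with a -11.6 kcal/mol reaction energy at B3LYP-D3(BJ)/def2-SVP in the gas phase, in electronic energy, between the minima at the two ends of the path.

The step closes with a -8.0 kcal/mol reaction energy at ωB97M-V/def2-TZVP//B3LYP-D3(BJ)/def2-SVP in the gas phase, in electronic energy, between the minima at the two ends of the path.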